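`N#Cc1cccc(-[n:6]2[n:2][n:5][c:7](C(F)(F)F)[n:4]2)c1`

A cyano-substituted phenyl group on N6 and a trifluoromethyl group on C7 are the only two substituents on the five-membered ring in `N#Cc1cccc(-[n:6]2[n:2][n:5][c:7](C(F)(F)F)[n:4]2)c1>>N#Cc1cccc([N-:6][N+:4]#[C:7]C(F)(F)F)c1.[N:2]#[N:5]`. The ring holds four nitrogens and one carbon. N4 lies between N6 and C7, while N2 and N5 form the opposite side of the ring, with N2 attached to N6 and N5 attached to C7. N2, N4 and N5 carry no group. Across the arrow, C7-N5 breaks and N6-N2 breaks, and N2 and N5 leave as dinitrogen. The remaining chain is drawn with a negative charge on N6, a positive charge on N4 and a triple bond between N4 and C7.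

The step drawn here, read from left to right, is a loss of dinitrogen from a 2,5-disubstituted tetrazole to a nitrile imine.

How high is the saddle point of this step, what is the energy of the reaction, and how far do these two numbers differ from level to level? The saddle point and the minima on both sides were optimised at B3LYP-D3(BJ)/def2-SVP, and each further level in this discussion is a single point on those geometries. The level is B3LYP-D3(BJ)/def2-SVP in the gas phase and the energies are given in electronic energy, unless something else is named; a barrier is counted from the reactant at its lowest located minimum.

The calculation finds a barrier of 38.8 kcal/mol in electronic energy above the reactant at its lowest located minimum at B3LYP-D3(BJ)/def2-SVP in the gas phase. The step as a whole carries a reaction energy in electronic energy between the separate, relaxed molecules of the two sides at B3LYP-D3(BJ)/def2-SVP in the gas phase that comes to 20.4 kcal/mol.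

What does a change of basis set do with the functional unchanged? On those geometries the calculation yields a barrier of 35.4 kcal/mol in electronic energy above the reactant at its lowest located minimum at B3LYP-D3(BJ)/def2-TZVP//B3LYP-D3(BJ)/def2-SVP in the gas phase. Beside it stands a reaction energy in electronic energy between the separate, relaxed molecules of the two sides at B3LYP-D3(BJ)/def2-TZVP//B3LYP-D3(BJ)/def2-SVP in the gas phase that comes to 13.3 kcal/mol. Set against B3LYP-D3(BJ)/def2-SVP, B3LYP-D3(BJ)/def2-TZVP//B3LYP-D3(BJ)/def2-SVP lowers the barrier, counted from the reactant at its lowest located minimum, by 3.4 kcal/mol, both in electronic energy in the gas phase.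

A second functional on that basis set comes next. On the same geometries the step shows a barrier of 45.6 kcal/mol in electronic energy above the reactant at its lowest located minimum at PBE0-D3(BJ)/def2-TZVP//B3LYP-D3(BJ)/def2-SVP in the gas phase. For the two sides of the arrow, the calculation has a reaction energy in electronic energy between the separate, relaxed molecules of the two sides at PBE0-D3(BJ)/def2-TZVP//B3LYP-D3(BJ)/def2-SVP in the gas phase that comes to 25.6 kcal/mol. Set against B3LYP-D3(BJ)/def2-SVP, PBE0-D3(BJ)/def2-TZVP//B3LYP-D3(BJ)/def2-SVP raises the barrier, counted from the reactant at its lowest located minimum, by 6.8 kcal/mol, both in electronic energy in the gas phase.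

A third functional is paired with a basis set of its own. Here the saddle point stands at a barrier of 45.8 kcal/mol in electronic energy above the reactant at its lowest located minimum at M06-2X/6-311+G(d,p)//B3LYP-D3(BJ)/def2-SVP in the gas phase. The step then carries a reaction energy in electronic energy between the separate, relaxed molecules of the two sides at M06-2X/6-311+G(d,p)//B3LYP-D3(BJ)/def2-SVP in the gas phase that comes to 20.1 kcal/mol. Set against B3LYP-D3(BJ)/def2-SVP, M06-2X/6-311+G(d,p)//B3LYP-D3(BJ)/def2-SVP raises the barrier, counted from the reactant at its lowest located minimum, by 7.0 kcal/mol, both in electronic energy in the gas phase.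

The last level returns to the basis set of the geometry and pairs it with a fourth functional. On those geometries the result is a barrier of 50.0 kcal/mol in electronic energy above the reactant at its lowest located minimum at ωB97X-D/def2-SVP//B3LYP-D3(BJ)/def2-SVP in the gas phase. Alongside it comes a reaction energy in electronic energy between the separate, relaxed molecules of the two sides at ωB97X-D/def2-SVP//B3LYP-D3(BJ)/def2-SVP in the gas phase that comes to 27.9 kcal/mol. Set against B3LYP-D3(BJ)/def2-SVP, ωB97X-D/def2-SVP//B3LYP-D3(BJ)/def2-SVP raises the barrier, counted from the reactant at its lowest located minimum, by 11.2 kcal/mol, both in electronic energy in the gas phase.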